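`C=[C:5]=[C:8]([C-:6]=[NH2+:7])[CH2:3]C`

A: Two bonds carry this step. C3-C5 forms and C3-C8 breaks. The reactant is `C=[C:5]=[C:8]([C-:6]=[NH2+:7])[CH2:3]C` and the product is `C=[C:5]([C:8]#[C:6][NH2:7])[CH2:3]C`.

B: Let me read the connections. C3 is the methylene carbon of the ethyl group, and in the reactant it is bonded to C8. C8 also holds C5 and C6.

A: Yes. C5 is the middle carbon of the cumulated pair of double bonds, with a terminal methylene group on its other side. C6 carries the formal negative charge, and N7 next to it carries the formal positive one.

B: And in the product the ethyl group is attached to C5 and C5-C8 has dropped to a single bond, while C8, C6 and N7 are drawn as an alkyne with an amino group at its end, free of formal charges. C5 and C8 are neighbours, so the ethyl group moves from one carbon to the adjacent one.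

A: That makes C3, C5 and C8 a ring of three atoms at the transition state. The changes at C6 and N7 lie outside that ring.

B: Then my questions. Where do C3, C5 and C8 stand at the start of the stretch? Where on the path is the transition state? How far has each of the two bonds come there? How high is the climb?

A: Conventions before numbers: by bond order is meant the Wiberg bond order in the IAO basis. Also, what follows is electronic energy at B3LYP-D3(BJ)/def2-SVP in the gas phase wherever nothing else is named, with each barrier counted from the minimum at the reactant end of the path.

B: Good. Look at C3 between its two partners at the reactant end.

A: In the calculation, at 1% of the stretch of the path in which the bonds change the electronic energy at B3LYP-D3(BJ)/def2-SVP in the gas phase is 19.2 kcal/mol above the minimum at the reactant end of the path, with C3-C5 at 2.22 Å (bond order 0.05), C3-C8 at 1.57 Å (0.91).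

B: Now the position of the saddle point.

A: On the computed path, the transition state lies at 45% of the stretch of the path in which the bonds change.

B: What do the two distances from C3 look like at that place?

A: The three-atom ring is there to see: at 45% of the stretch of the path in which the bonds change the electronic energy at B3LYP-D3(BJ)/def2-SVP in the gas phase is 45.7 kcal/mol above the minimum at the reactant end of the path, with C3-C5 at 1.95 Å (bond order 0.43), C3-C8 at 1.80 Å (0.52).

B: Which of the two bonds has come further at that point?

A: C3-C8 and C3-C5 are about equally far along at the transition state.

B: Does the migration pause anywhere on the way?

A: The path runs in one stage.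

B: The height, then.

A: For the migration of the ethyl group the geometry level yields a barrier in electronic energy above the minimum at the reactant end of the path at B3LYP-D3(BJ)/def2-SVP in the gas phase that comes to 45.7 kcal/mol.

B: Is there a second level on the same geometries?

A: There is, and it returns a barrier in electronic energy above the minimum at the reactant end of the path at ωB97M-V/def2-TZVP//B3LYP-D3(BJ)/def2-SVP in the gas phase that comes to 49.1 kcal/mol.

B: Finish at the product end. Where is C3 relative to C5 and C8 there?

A: Near the close of the path, at 98% of the stretch of the path in which the bonds change the electronic energy at B3LYP-D3(BJ)/def2-SVP in the gas phase is 1.4 kcal/mol above the minimum at the reactant end of the path, with C3-C5 at 1.58 Å (bond order 0.93), C3-C8 at 2.18 Å (0.05).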